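`C1CC([S@:6](=[O:8])[S:9][CH:5]2CCCC2)C1`

A first thought on seeing the structures goes to the two sulfur atoms, S6 and S9, joined in the reactant and parted in the products: `C1CC([S@:6](=[O:8])[S:9][CH:5]2CCCC2)C1>>C1CC([S:6][OH:8])C1.C1CC[C:5](=[S:9])C1`. As drawn, from left to right, this step is a syn elimination of a thiosulfinate over five centres, giving a thiocarbonyl compound and a sulfenic acid. In the reactant, S6 carries O8 and the four-membered ring, S9 links it to C5 of the five-membered ring, and H5 sits on C5. As drawn, H5-O8 forms while H5-C5 and S9-S6 break; C5-S9 rises to a double bond and S6-O8 drops to a single bond.

The forecaster pictured O8 reaching across to H5 as the sulfur-sulfur link parts. It reasoned that the electrons left on C5 would push into the carbon-sulfur bond. The forecaster reasoned that the weak S9-S6 bond would keep the barrier from climbing very high. The forecaster reasoned that the plain saturated rings would offer no conjugation to stabilise the forming thiocarbonyl. It judged the new carbon-sulfur pi bond to be weak, and it expected the step to be somewhat uphill. The forecaster concluded that this would push the transition state toward the product side and make it late. The forecaster expected H5-C5 to be stretched beyond its normal length at that point and S9-S6 to be extended from its starting length. The forecaster judged the height of the barrier from a concerted hydrogen transfer through a ring of five atoms in which a weak bond breaks.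

Energies enter at this point, and unless something else is named, an energy here is an electronic energy at ωB97M-V/def2-TZVP on geometries from B3LYP-D3(BJ)/def2-SVP in the gas phase and a barrier is counted from the minimum at the reactant end of the path. For this step the calculation gives a barrier that comes to 26.9 kcal/mol above the minimum at the reactant end of the path, in electronic energy at ωB97M-V/def2-TZVP//B3LYP-D3(BJ)/def2-SVP in the gas phase. The blind forecast of 30.0 kcal/mol for the barrier in electronic energy above the minimum at the reactant end of the path at ωB97M-V/def2-TZVP//B3LYP-D3(BJ)/def2-SVP in the gas phase lies 3.1 kcal/mol over the calculated value. Next comes a reaction energy that comes to 7.1 kcal/mol between the minima at the two ends of the path, in electronic energy at ωB97M-V/def2-TZVP//B3LYP-D3(BJ)/def2-SVP in the gas phase.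

The geometry of the saddle point can now be taken bond by bond, beginning with the carbon-hydrogen bond at C5. This bond starts from H5-C5 measuring 1.10 Å at the reactant end of the path, and the optimised structure has H5-C5 measuring 1.35 Å at the transition state. The forecast of 1.42 Å for H5-C5 is 0.07 Å longer than the calculated value and counts as a hit. The bond between the two sulfur atoms begins at S9-S6 measuring 2.24 Å at the reactant end of the path and reaches S9-S6 measuring 2.61 Å at the transition state. The forecast of 2.60 Å for S9-S6 is 0.01 Å shorter than the calculated value and counts as a hit. The oxygen takes up the hydrogen with H5-O8 measuring 1.23 Å, set against H5-O8 measuring 0.97 Å at the product end of the path. Around the ring of five atoms, the same structure has an angle H5-C5-S9-S6 of -2° at the transition state.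

The remaining question is how far each bond has come, and by bond order is meant the Wiberg bond order in the IAO basis, by charge the IAO charge, at B3LYP-D3(BJ)/def2-SVP. The saddle point shows an H5-O8 bond order of 0.45 at the transition state, an H5-C5 bond order of 0.43 and an S9-S6 bond order of 0.39. The bond order of H5-C5 at the transition state, 0.43, and that of S9-S6, 0.39, are about the same. The two neighbouring bonds stand at a C5-S9 bond order of 1.35 at the transition state and an S6-O8 bond order of 1.09. The sulfinyl sulfur goes from 0.93 e on S6 at the reactant end of the path to 0.66 e on S6 at the transition state. Its oxygen goes from -0.80 e on O8 at the reactant end of the path to -0.65 e on O8 at the transition state. The migrating hydrogen goes from 0.15 e on H5 at the reactant end of the path to 0.24 e on H5 at the transition state. H5-O8 stands at 51% of its change in bond order, and H5-C5 stands at 52% of its change in bond order. S9-S6 stands at 46% of its change in bond order. Along the path H5-C5 and H5-O8 change together, and at the transition state, H5-C5 and H5-O8 are about equally far along. The path has a single stage, with a synchronicity of 0.96 at the transition state. On average the three forming and breaking bonds stand at 50% of their change in bond order at the transition state. The blind forecast that the transition state would be late does not hold: the saddle point is central.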